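A: Two bonds have to change in `CO[C:9](=[CH2:6])[CH2:5][O:2][C:1](C)=[S:3]>>CO[C:9]([CH2:6][S:3][C:1](C)=[O:2])=[CH2:5]`: S3-C6 forms and O2-C5 breaks.

B: What else must change in the drawing?

A: C1-O2 rises to a double bond and S3-C1 drops to a single bond. On the other side, C5-C9 rises to a double bond and C9-C6 drops to a single bond.

B: And the groups on those atoms?

A: A methoxy group stands on C9, the middle carbon of the three-carbon unit, and a methyl group stands on C1. C5 carries two hydrogens, and so does C6.

B: What do we call the step?

A: The step drawn here, read from left to right, is a [3,3] rearrangement of an O-allylic thiono compound to the S-allylic thiolo compound, drawn as one step.

B: Then three questions are open. Does anything lie between the two ends? Does S3-C6 form while O2-C5 is still intact, or does O2-C5 go ahead of it? What happens to the charge on O2?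

A: At the transition state the reacting atoms form a ring of six atoms, a chair. In the calculation, the path runs in one stage, and the saddle point is central.

B: How long are the two bonds at the saddle point?

A: The optimised structure has lengths of 2.60 Å for S3-C6 and 1.95 Å for O2-C5 at the transition state.

B: And for comparison, at the ends?

A: There we have O2-C5 measuring 1.42 Å at the reactant end of the path and S3-C6 measuring 1.84 Å at the product end of the path.

B: How far has each bond come?

A: The charges are IAO charges and the bond orders are of Wiberg's kind, in the IAO basis, at B3LYP-D3(BJ)/def2-SVP. On that count, S3-C6 stands at 29% of its change in bond order at the transition state, while O2-C5 stands at 57% of its change in bond order. As for the sequence, along the path S3-C6 lags behind O2-C5.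

B: And the motion at the saddle point?

A: The structure has a single imaginary frequency of 399i cm-1, and of the stretching of the two forming and breaking bonds in the imaginary mode, O2-C5 makes up 74%.

B: The charge on O2?

A: The calculation has O2 with a charge of -0.29 e at the reactant end of the path and O2 with a charge of -0.39 e at the transition state.

B: And C6, at the other end of the ring?

A: Here we find C6 with a charge of -0.41 e at the reactant end of the path and C6 with a charge of -0.28 e at the transition state.

B: How high is the climb?

A: Here the level is ωB97M-V/def2-TZVP//B3LYP-D3(BJ)/def2-SVP in the gas phase, energies are told in electronic energy and a barrier is measured from the reactant at its lowest located minimum, save where something else is named. The calculation gives a barrier that comes to 38.6 kcal/mol above the reactant at its lowest located minimum, in electronic energy at ωB97M-V/def2-TZVP//B3LYP-D3(BJ)/def2-SVP in the gas phase.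

B: Where does the step end?

A: It closes with a -13.7 kcal/mol reaction energy between the reactant and the product, each at its lowest located minimum, in electronic energy at ωB97M-V/def2-TZVP//B3LYP-D3(BJ)/def2-SVP in the gas phase.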